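Look at these two molecules with me: `C/[C:3](=[CH:1]/[C:7](=[O:2])C(F)(F)F)[O:4][CH:6]=O` and `C/[C:3](=[CH:1]/[C:7](=[O:2])c1ccco1)[O:4][CH:6]=O`. In both, a formyl group sits on O4, O4 sits on C3, C3 also carries a methyl group and is double-bonded to C1, and C1 is joined to the carbonyl carbon C7, which carries O2. What differs? Only the group on C7: a trifluoromethyl group in one member, a 2-furyl ring in the other.

Now follow the step, written here for the trifluoromethyl member: `C/[C:3](=[CH:1]/[C:7](C(F)(F)F)=[O:2])[O:4][CH:6]=O>>C[C:3](/[CH:1]=[C:7](/C(F)(F)F)[O:2][CH:6]=O)=[O:4]`. O2-C6 forms and O4-C6 breaks. C7-C1 and C3-O4 each rise to a double bond, while O2-C7 and C1-C3 each drop to a single bond. Where is the varied group, then? It sits on C7, next to O2, the oxygen that gains the bond to C6.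

What would you guess from the structures alone? The forecaster reasoned that the trifluoromethyl group would pull electron density from O2 and make it a poorer donor toward C6. The 2-furyl ring should donate into its carbonyl, and on O2 alone the 2-furyl member would be faster. The forecaster argued that the trifluoromethyl group would dislike its ketone carbon and tolerate an enol ester carbon much better, so its shift should run downhill through an earlier transition state. The 2-furyl member was expected to give up part of the conjugation of its ring with the ketone and to sit roughly thermoneutral or slightly uphill. The forecaster concluded that these energetics would outweigh the lost donor strength and that the trifluoromethyl member would have the lower barrier, and it guessed a figure for the gap.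

Energies are given in electronic energy at ωB97M-V/def2-TZVP//B3LYP-D3(BJ)/def2-SVP in the gas phase, unless something else is named, and a barrier is counted from the reactant at its lowest located minimum. First, the direction of the effect. The blind forecast that the trifluoromethyl member would have the lower barrier does not hold: the barrier in electronic energy above the reactant at its lowest located minimum at ωB97M-V/def2-TZVP//B3LYP-D3(BJ)/def2-SVP in the gas phase for the 2-furyl member, 12.1 kcal/mol, is lower than that for the trifluoromethyl member, 14.3 kcal/mol. The blind forecast of 3.0 kcal/mol for the gap by which the trifluoromethyl member would lie below the other, both barriers taken in electronic energy above the reactant at its lowest located minimum at ωB97M-V/def2-TZVP//B3LYP-D3(BJ)/def2-SVP in the gas phase, came out 5.2 kcal/mol too large. Going from one member to the other, the barrier in electronic energy above the reactant at its lowest located minimum at ωB97M-V/def2-TZVP//B3LYP-D3(BJ)/def2-SVP in the gas phase of the trifluoromethyl member lies 2.2 kcal/mol above that of the 2-furyl member.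

What do the two transition states look like? Bond orders are Wiberg bond orders in the IAO basis and charges are IAO charges, at B3LYP-D3(BJ)/def2-SVP. Take the two bonds at C6, the one to O2 beside the varied group and the one to O4 across the ring of reacting atoms: O2-C6 and O4-C6 are about equally far along at the transition state of the 2-furyl member. And where on the path do the saddle points stand? The transition state is central in both members. Next, the reacting atoms across the pair. The two members are about the same in the mean share of their change in bond order that the two forming and breaking bonds have made, the charge on O2, the charge on O4, the charge on C6 and the synchronicity, all at the transition state.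

Where does the step end? The reaction energy in electronic energy between the separate, relaxed molecules of the two sides at ωB97M-V/def2-TZVP//B3LYP-D3(BJ)/def2-SVP in the gas phase for the 2-furyl member, 0.4 kcal/mol, and that for the trifluoromethyl member, 0.2 kcal/mol, are about the same.

And the same two barriers with the method used for the geometries? The barrier in electronic energy above the reactant at its lowest located minimum at B3LYP-D3(BJ)/def2-SVP in the gas phase for the 2-furyl member, 10.8 kcal/mol, is lower than that for the trifluoromethyl member, 12.4 kcal/mol.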